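Which bonds have to be made and broken in `CC(C)(C)[N+:2](=[CH2:4])[CH-:8][CH:6]=[C:5](C)[CH3:10]>>CC(C)(C)[N:2]([CH3:4])/[CH:8]=[CH:6]\[C:5](C)=[CH2:10]`?

The step drawn here, read from left to right, is a [1,6] shift of hydrogen from a methyl group, cis to the dipole on the far carbon of the vinyl group, to the methylene end of a vinyl azomethine ylide, giving an N-methyl-1-aminodiene.

H10-C4 forms and H10-C10 breaks. H10 is the one atom that changes its partner.

What sits at the reacting atoms of the ylide? N2 bears the formal positive charge and a tert-butyl group, and it is joined by a double bond to C4, which carries two hydrogens besides the incoming position. C8 bears one hydrogen and the formal negative charge, and it links N2 to C6. C6 bears one hydrogen and is joined by a double bond to C5. C5 carries two methyl groups, and C10 is the carbon of one of them.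

Which other bonds differ between the two drawings? C10-C5 rises to a double bond. C6-C8 rises to a double bond. C5-C6 drops to a single bond. N2-C4 drops to a single bond.

What is new in the product? C4 now bears three hydrogens and C10 two. The formal charges are gone, and N2 and C5 stand cis across the new double bond.

Both barriers start from the reactant at its lowest located minimum; B3LYP-D3(BJ)/def2-SVP, gas phase, is the level of geometries, harmonic frequencies and energies alike; in this class one molecule passes through the saddle point. At absolute zero the vibrations still hold energy, the zero-point energy; its change up to the saddle point corrects the electronic barrier. This step's barrier goes from 7.0 kcal/mol in electronic energy to 5.3 kcal/mol with zero-point energy: by -1.7 kcal/mol. 127 steps of the class are counted: their median correction is -1.6 kcal/mol, and four of five run from -2.1 kcal/mol to -1.2 kcal/mol; this step's correction lies inside that range. An estimate for a further step of the class: its electronic barrier with 1.6 kcal/mol taken off, give or take 0.5 kcal/mol; at least four counted steps in five bear that out. 7.0 kcal/mol less 1.6 kcal/mol leaves 5.4 kcal/mol; computed: 5.3 kcal/mol; the gap, 0.1 kcal/mol, lies inside the margin.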